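`COc1ccccc1[S@@+:8]([CH2-:3])[CH2:7][CH3:1]`

Notes to self on one saddle point and its many barriers. S8 carries a formal plus charge and three groups: a benzene ring, the methylene C3 with a formal minus charge, and an ethyl group bonded through C7. The ring has a methoxy group on the carbon neighbouring the one bonded to S8. C1 is the terminal methyl of the ethyl group, and H1 is one of its hydrogens. H1 is linked to C3 through C1, C7 and S8.

The step as drawn: `COc1ccccc1[S@@+:8]([CH2-:3])[CH2:7][CH3:1]>>COc1ccccc1[S:8][CH3:3].[CH2:7]=[CH2:1]`. Reading the two sides against each other, H1-C3 forms, H1-C1 breaks, C7-S8 breaks, and C1-C7 rises to a double bond. S8 ends up with no formal charge, bonded to the ring and to C3, which is now a methyl group. The step drawn here, read from left to right, is an alpha',beta elimination of a free sulfonium ylide over five centres, the ylide carbon taking the beta hydrogen, giving an alkene and a sulfide.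

What is the height of this saddle point? Is there one number for it, or does the number depend on the kind of energy and the level? How far apart do those numbers lie?

Convention for these notes: here the level is ωB97M-V/def2-TZVP//B3LYP-D3(BJ)/def2-SVP in the gas phase, energies are told in electronic energy and a barrier is measured from the reactant at its lowest located minimum, save where something else is named. On that convention the step has a barrier of 21.5 kcal/mol at ωB97M-V/def2-TZVP//B3LYP-D3(BJ)/def2-SVP in the gas phase, in electronic energy, above the reactant at its lowest located minimum.

Now the kinds of energy, one at a time, starting from that bare electronic value. Zero-point energy comes in next, and the step shows a barrier of 18.8 kcal/mol at ωB97M-V/def2-TZVP//B3LYP-D3(BJ)/def2-SVP in the gas phase, in electronic energy with zero-point energy, above the reactant at its lowest located minimum. Enthalpy is the next rung, with a barrier of 18.4 kcal/mol at ωB97M-V/def2-TZVP//B3LYP-D3(BJ)/def2-SVP in the gas phase, in enthalpy, above the reactant at its lowest located minimum.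

The free energy of activation is the difference in Gibbs free energy between the transition state and the reactant, at a stated temperature and standard state.

Harmonic free energy comes out as a barrier of 19.1 kcal/mol at ωB97M-V/def2-TZVP//B3LYP-D3(BJ)/def2-SVP in the gas phase, in free energy (harmonic, 1 atm), above the reactant at its lowest located minimum. The low modes are the next thing to handle: after Grimme, the step has a barrier of 19.1 kcal/mol at ωB97M-V/def2-TZVP//B3LYP-D3(BJ)/def2-SVP in the gas phase, in free energy (low modes after Grimme, 1 atm), above the reactant at its lowest located minimum. The standard state is the last setting. Harmonic free energy at the molar standard state gives a barrier of 19.1 kcal/mol at ωB97M-V/def2-TZVP//B3LYP-D3(BJ)/def2-SVP in the gas phase, in free energy (harmonic, 1 M), above the reactant at its lowest located minimum. With the Grimme low modes and that same molar state, the step has a barrier of 19.1 kcal/mol at ωB97M-V/def2-TZVP//B3LYP-D3(BJ)/def2-SVP in the gas phase, in free energy (low modes after Grimme, 1 M), above the reactant at its lowest located minimum.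

Now the level, with the geometries held fixed. Level after level on the same structures (the saddle point and the minima on both sides, from B3LYP-D3(BJ)/def2-SVP), the barrier in electronic energy above the reactant at its lowest located minimum in the gas phase reads 12.5 kcal/mol at B3LYP-D3(BJ)/def2-SVP, 17.2 kcal/mol at M06-2X/6-31G(d), 17.1 kcal/mol at ωB97X-D/def2-SVP and 21.5 kcal/mol at ωB97M-V/def2-TZVP. What is the shift against the geometry's own level? With B3LYP-D3(BJ)/def2-SVP as the reference, M06-2X/6-31G(d)//B3LYP-D3(BJ)/def2-SVP gives a barrier, counted from the reactant at its lowest located minimum, that is 4.7 kcal/mol higher, in electronic energy in the gas phase. Likewise, with B3LYP-D3(BJ)/def2-SVP as the reference, ωB97X-D/def2-SVP//B3LYP-D3(BJ)/def2-SVP gives a barrier, counted from the reactant at its lowest located minimum, that is 4.6 kcal/mol higher, in electronic energy in the gas phase.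

Where does the step lead? Its products are the sulfide `COc1ccccc1SC` and the alkene `C=C`. The reaction has a reaction energy of -28.6 kcal/mol at ωB97M-V/def2-TZVP//B3LYP-D3(BJ)/def2-SVP in the gas phase, in electronic energy, between the minima at the two ends of the path. The step also shows a reaction energy of -32.2 kcal/mol at B3LYP-D3(BJ)/def2-SVP in the gas phase, in electronic energy, between the minima at the two ends of the path.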